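How much does the barrier of this step depend on the level of theory?

Two bonds have to form in `C[CH2:6][OH:4].C[C:3](C)=[N:1]c1ccccc1F>>C[CH:6]=[O:4].C[CH:3](C)[NH:1]c1ccccc1F`, H6-C3 and H4-N1, and two have to break, H6-C6 and O4-H4. The step drawn here, read from left to right, is an uncatalysed transfer of two hydrogens from an alcohol to an imine.

Read the labels and you can follow both hydrogens: H6 leaves C6 for C3, and H4 leaves O4 for N1. Between the heavy atoms, C6-O4 rises to a double bond, and C3-N1 drops to a single bond. C3 carries two methyl groups, N1 carries a fluorophenyl ring and C6 carries one methyl group; as drawn, none of these groups takes part in a bond change.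

The saddle point of this step and the minima on both sides were optimised at B3LYP-D3(BJ)/def2-SVP in the gas phase. Every other level is a single point on those same structures. Two questions are open, and we can take them in turn. How high is the barrier at each level? And by how much, and in which direction, does each level differ from the level that supplied the structures?

What follows is electronic energy at B3LYP-D3(BJ)/def2-SVP in the gas phase, with each barrier counted from the separated molecules, wherever nothing else is named. On that footing the step has a 17.4 kcal/mol barrier in electronic energy above the separated molecules at B3LYP-D3(BJ)/def2-SVP in the gas phase.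

Now keep the structures and change the method. The first single point gives the step a 25.2 kcal/mol barrier in electronic energy above the separated molecules at B3LYP/def2-SVP//B3LYP-D3(BJ)/def2-SVP in the gas phase. With a second basis set, the step has a 24.0 kcal/mol barrier in electronic energy above the separated molecules at B3LYP-D3(BJ)/def2-TZVP//B3LYP-D3(BJ)/def2-SVP in the gas phase. A second functional on that same basis set gives a 29.6 kcal/mol barrier in electronic energy above the separated molecules at M06-2X/def2-TZVP//B3LYP-D3(BJ)/def2-SVP in the gas phase. A third functional appears with both basis sets, and the step has a 21.6 kcal/mol barrier in electronic energy above the separated molecules at ωB97X-D/def2-SVP//B3LYP-D3(BJ)/def2-SVP in the gas phase and then a 27.2 kcal/mol barrier in electronic energy above the separated molecules at ωB97X-D/def2-TZVP//B3LYP-D3(BJ)/def2-SVP in the gas phase.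

What about the two ends of the step, taken as separate molecules? The level that supplied the structures gives a reaction energy that comes to -8.1 kcal/mol in electronic energy between the separate, relaxed molecules of the two sides at B3LYP-D3(BJ)/def2-SVP in the gas phase. The sequence continues with a reaction energy that comes to -7.7 kcal/mol in electronic energy between the separate, relaxed molecules of the two sides at B3LYP/def2-SVP//B3LYP-D3(BJ)/def2-SVP in the gas phase and a reaction energy that comes to -5.9 kcal/mol in electronic energy between the separate, relaxed molecules of the two sides at B3LYP-D3(BJ)/def2-TZVP//B3LYP-D3(BJ)/def2-SVP in the gas phase. Next stands a reaction energy that comes to -5.1 kcal/mol in electronic energy between the separate, relaxed molecules of the two sides at M06-2X/def2-TZVP//B3LYP-D3(BJ)/def2-SVP in the gas phase. The sequence closes with a reaction energy that comes to -9.2 kcal/mol in electronic energy between the separate, relaxed molecules of the two sides at ωB97X-D/def2-SVP//B3LYP-D3(BJ)/def2-SVP in the gas phase and a reaction energy that comes to -7.4 kcal/mol in electronic energy between the separate, relaxed molecules of the two sides at ωB97X-D/def2-TZVP//B3LYP-D3(BJ)/def2-SVP in the gas phase.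

Now set each barrier against the one from the level that supplied the structures, keeping the same sequence. Start at its top. In electronic energy in the gas phase, the change from B3LYP-D3(BJ)/def2-SVP to B3LYP/def2-SVP//B3LYP-D3(BJ)/def2-SVP raises the barrier, counted from the separated molecules, by 7.8 kcal/mol. Then comes the second basis set. In electronic energy in the gas phase, the change from B3LYP-D3(BJ)/def2-SVP to B3LYP-D3(BJ)/def2-TZVP//B3LYP-D3(BJ)/def2-SVP raises the barrier, counted from the separated molecules, by 6.6 kcal/mol. The second functional is next. In electronic energy in the gas phase, the change from B3LYP-D3(BJ)/def2-SVP to M06-2X/def2-TZVP//B3LYP-D3(BJ)/def2-SVP raises the barrier, counted from the separated molecules, by 12.2 kcal/mol. The third functional closes the comparison, with its two basis sets in turn. In electronic energy in the gas phase, the change from B3LYP-D3(BJ)/def2-SVP to ωB97X-D/def2-SVP//B3LYP-D3(BJ)/def2-SVP raises the barrier, counted from the separated molecules, by 4.2 kcal/mol. In electronic energy in the gas phase, the change from B3LYP-D3(BJ)/def2-SVP to ωB97X-D/def2-TZVP//B3LYP-D3(BJ)/def2-SVP raises the barrier, counted from the separated molecules, by 9.8 kcal/mol.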